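In `COC[CH2:4][OH:3].CC/[CH:9]=[N:8]/C>>COC[CH:4]=[O:3].CC[CH2:9][NH:8]C` the alcohol carbon C4 bears the hydroxyl oxygen O3, the hydrogen H4 and a methoxymethyl group, while the imine carbon C9 bears an ethyl group and the imine nitrogen N8 a methyl group. As drawn, from left to right, this step is an uncatalysed transfer of two hydrogens from an alcohol to an imine. H4-C4 and O3-H3 break, H4-C9 and H3-N8 form, C4-O3 rises to a double bond and C9-N8 drops to a single bond.

The forecaster pictured both hydrogens moving at once, one between two carbons and one between oxygen and nitrogen. The forecaster judged this geometry electronically demanding with no catalyst present. The forecaster argued that the proton motion should only partly relieve the cost of the shift between the carbons. The forecaster expected the methoxymethyl group to make C4 a poorer hydride donor. The ethyl and methyl groups should make the imine a little less electrophilic. For the energy of the overall exchange, the forecaster reasoned that dehydrogenating the alcohol would cost energy and that hydrogenating the imine would release energy. Reduction of the carbon-nitrogen double bond should release more than reduction of the carbon-oxygen double bond would, so the step should run downhill.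

For the numbers, unless something else is named, an energy here is an electronic energy at ωB97M-V/def2-TZVP on geometries from B3LYP-D3(BJ)/def2-SVP in the gas phase and a barrier is counted from the separated molecules. The calculation gives a 30.3 kcal/mol barrier at ωB97M-V/def2-TZVP//B3LYP-D3(BJ)/def2-SVP in the gas phase, in electronic energy, above the separated molecules. The blind forecast of 38.0 kcal/mol for the barrier in electronic energy above the separated molecules at ωB97M-V/def2-TZVP//B3LYP-D3(BJ)/def2-SVP in the gas phase came out 7.7 kcal/mol too high.

The same saddle point can be quoted in other kinds of energy. With zero-point energy it stands at a 28.5 kcal/mol barrier at ωB97M-V/def2-TZVP//B3LYP-D3(BJ)/def2-SVP in the gas phase, in electronic energy with zero-point energy, above the separated molecules. Enthalpy brings a 28.0 kcal/mol barrier at ωB97M-V/def2-TZVP//B3LYP-D3(BJ)/def2-SVP in the gas phase, in enthalpy, above the separated molecules. The free energy of activation is the difference in Gibbs free energy between the transition state and the reactants in their standard state, the quantity that enters the rate constant. For this step it comes out as a 40.7 kcal/mol barrier at ωB97M-V/def2-TZVP//B3LYP-D3(BJ)/def2-SVP in the gas phase, in free energy (harmonic, 1 atm), above the separated molecules. The treatment of the low modes brings a 41.5 kcal/mol barrier at ωB97M-V/def2-TZVP//B3LYP-D3(BJ)/def2-SVP in the gas phase, in free energy (low modes after Grimme, 1 atm), above the separated molecules. The change of standard state brings a 38.8 kcal/mol barrier at ωB97M-V/def2-TZVP//B3LYP-D3(BJ)/def2-SVP in the gas phase, in free energy (harmonic, 1 M), above the separated molecules. Both changes at once bring a 39.6 kcal/mol barrier at ωB97M-V/def2-TZVP//B3LYP-D3(BJ)/def2-SVP in the gas phase, in free energy (low modes after Grimme, 1 M), above the separated molecules.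

The count can also start elsewhere, because the two partners first form a complex. From that zero the saddle point carries a 35.4 kcal/mol barrier at ωB97M-V/def2-TZVP//B3LYP-D3(BJ)/def2-SVP in the gas phase, in electronic energy, above the complex of the two partners. Its free-energy counterpart is a 34.0 kcal/mol barrier at ωB97M-V/def2-TZVP//B3LYP-D3(BJ)/def2-SVP in the gas phase, in free energy (harmonic, 1 atm), above the complex of the two partners. Counted from the complex of the two partners the barrier in electronic energy at B3LYP-D3(BJ)/def2-SVP in the gas phase is 8.5 kcal/mol higher than counted from the separated molecules. One caution: in a basis of this size each partner borrows the other's basis functions once the two are close, which lowers the complex and the transition state by a few kcal/mol against the separated molecules (basis-set superposition).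

The last question is where the step leads. The path has a 1.5 kcal/mol reaction energy at B3LYP-D3(BJ)/def2-SVP in the gas phase, in electronic energy, between the minima at the two ends of the path. It also has a 1.7 kcal/mol reaction energy at ωB97M-V/def2-TZVP//B3LYP-D3(BJ)/def2-SVP in the gas phase, in electronic energy, between the minima at the two ends of the path. The two sides show a 1.3 kcal/mol reaction energy at ωB97M-V/def2-TZVP//B3LYP-D3(BJ)/def2-SVP in the gas phase, in electronic energy, between the separate, relaxed molecules of the two sides. The blind forecast of -4.0 kcal/mol for the reaction energy in electronic energy between the separate, relaxed molecules of the two sides at ωB97M-V/def2-TZVP//B3LYP-D3(BJ)/def2-SVP in the gas phase came out 5.3 kcal/mol too low.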